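I begin with what is drawn: `C(C1=C[C@@H]2[C@H](C1)[C@H]([C@H]([OH:9])C2)C=C)CCCC(=O)O.[n+:8]1(ccc(cc1)N1CCCC1)[C:4](C(C)C)=O.C[C:6](=O)[O-:1]>>C=C[C@H]1[C@@H](C[C@@H]2C=C(CCCCC(=O)O)C[C@H]12)[O:9][C:4](C(C)C)=O.[OH:1][C:6](=O)C.C1CCCN1c1cc[n:8]cc1`. I read the left side. The substrate has two fused five-membered rings. One ring bears a vinyl group and a hydroxyl group on neighbouring carbons. The other ring bears a chain that ends in a carboxylic acid. The hydroxyl group is O9 bonded to H9. In the isobutyryl pyrrolidinopyridinium, the carbonyl carbon C4 is bonded to the ring nitrogen N8, which carries the positive charge. A pyrrolidine ring stands on the ring carbon opposite N8. The acetate carries its negative charge on O1.

Now the right side. O9 is bonded to C4 in an ester. The former H9 sits on O1 in acetic acid. N8 is no longer bonded to C4, and the pyridine is neutral. So O9-C4 and H9-O1 form, while C4-N8 and O9-H9 break. That reading stands.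

As drawn, the step is an acyl transfer from an acyl pyridinium ion to an alcohol, with a carboxylate taking the proton.

Now the forecaster's side. The forecaster was shown the structures, the bonds that change, the method and what was asked, but no number. The forecaster pictured a tight ion pair in the gas phase. The forecaster reasoned that the acyl pyridinium should be a very good electrophile. The forecaster thought the pyrrolidino group would stabilise the ion and make it less reactive than a plain acyl pyridinium. The forecaster argued that acetate should be a strong base in the gas phase. The forecaster reasoned that O9 should become alkoxide-like in the attack and that this should lower the cost considerably. The forecaster assumed the ion pair would have to reorganise. The forecaster concluded that these costs together would fix the barrier. The forecaster expected C4-N8 to be stretched at the transition state but not broken. The forecaster reasoned that the pyridine should be a good leaving group and that the bond should be weak once C4 carries the incoming oxygen. The forecaster expected the proton to lie close to O1 at the transition state, since deprotonation should drive the attack.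

I turn to the calculation. Both energies and geometries were produced by the neural network potential OrbMol v2. The potential imitates ωB97M-V/def2-TZVPD. Every electronic energy includes a correction from a small network taught on related steps at the potential's target DFT level. Barriers count from the starting minimum, as gas-phase electronic energy; in that minimum the molecules form one complex.

How high is the step? The computation shows a barrier of 9.0 kcal/mol. The blind guess of 9.5 kcal/mol for the barrier lies 0.5 kcal/mol over the calculated value. Next comes a reaction energy of -10.7 kcal/mol between the two end minima, where the products stay together as one complex. The barrier counts from one conformer and arrangement of the partners, and a lower one may exist.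

Now the geometry. I take the bond to the pyridine nitrogen. The optimised structures give C4-N8 measuring 1.47 Å in the path's first minimum and C4-N8 at 1.56 Å in the transition structure. The guess of 1.70 Å for C4-N8 is 0.14 Å longer than the calculated value.

I move to the new carbon-oxygen bond. I read O9-C4 at 1.81 Å in the transition structure and O9-C4 at 1.37 Å at the product end. The hydroxyl bond shows O9-H9 at 0.99 Å at the start of the path and O9-H9 at 1.15 Å at the saddle.

How far has each bond changed? Bond orders are of Wiberg's kind, by GFN2-xTB. Around the carbonyl carbon I read O9-C4 with a bond order of 0.42 at the transition state and C4-N8 with a bond order of 0.78. Around the proton I read O9-H9 with a bond order of 0.44 and H9-O1 with a bond order of 0.37. Inside the acetate I read C6-O1 with a bond order of 1.39.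

One length remains, the bond from the proton to acetate. I read H9-O1 at 0.99 Å at the path's product end and H9-O1 at 1.26 Å in the transition state. The guess of 1.15 Å for H9-O1 is 0.11 Å shorter than the calculated value. Electronic energies hold no zero-point energy, and a hydrogen moves in this step. The drawing leaves out a hydrogen bond from a hydroxyl hydrogen that stays on its atom to an oxygen (one bond from C6), present at all three points. At the end of this path the pyridine has left the carbon; a shallow tetrahedral adduct on the way is not ruled out at the reference level.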